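`c1cncc([C:9]([CH:8]=[C:1]=[O:3])=[O:10])c1.CO[C:2]#[CH:5]`

O10-C2 and C1-C5 are the two bonds to be made in `c1cncc([C:9]([CH:8]=[C:1]=[O:3])=[O:10])c1.CO[C:2]#[CH:5]>>CO[c:2]1[o:10][c:9](-c2cccnc2)[cH:8][c:1](=[O:3])[cH:5]1`. As drawn, from left to right, this step is a [4+2] cycloaddition of an alpha-oxoketene with an alkyne to a 4H-pyran-4-one.

The ketene partner, `[O:3]=[C:1]=[CH:8][C:9](=[O:10])c1cccnc1`, is a chain of three carbons, C1, C8 and C9, with a pyridine ring at one end. C1 is the ketene carbon: it carries O3 by a double bond and C8 by a second double bond, and it bears no hydrogen. C8 bears one hydrogen and links C1 to C9. C9 is a ketone carbon, double-bonded to O10, and it bears the pyridine ring, attached through the ring carbon next but one to the ring nitrogen. Read along the chain, O10, C9, C8 and C1 are four atoms in a row, with O10 and C1 at the two ends.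

The alkyne, `[CH:5]#[C:2]OC`, is a small molecule. C2 carries a methoxy group through its oxygen, C5 carries one hydrogen, and a triple bond joins the two carbons. The labels pair the ends in one particular way: O10 is joined to C2, the carbon with the methoxy group, and C1 is joined to C5, the carbon with the hydrogen.

Nothing is drawn as breaking outright. The changes among the old bonds are changes of order. O10-C9 drops to a single bond. C8-C1 drops to a single bond as well. C9-C8 rises to a double bond. C2-C5 drops to a double bond.

New in `CO[c:2]1[cH:5][c:1](=[O:3])[cH:8][c:9](-c2cccnc2)[o:10]1` is a six-membered ring of five carbons and the oxygen O10. In it C2 bears the methoxy group, C9 the pyridine ring, C1 the carbonyl oxygen O3, and C5 and C8 one hydrogen each.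

B3LYP-D3(BJ)/def2-SVP for energies, geometries and harmonic frequencies alike, ideal gases at 298.15 K and 1 atm each; in this class two molecules meet at the saddle point, and barriers count from the separated molecules. A Gibbs free energy of activation adds to the electronic barrier the changes in zero-point energy, thermal enthalpy and, times minus the temperature, entropy. A correction of +13.0 kcal/mol leads from 3.0 kcal/mol in electronic energy to 16.0 kcal/mol in free energy. Two molecules become one unit at the saddle point, so free motion turns into vibration: the entropy term alone comes to +12.5 kcal/mol. Over 239 counted reactions of the class: a median of +12.7 kcal/mol, +11.4 kcal/mol to +13.9 kcal/mol for four in five; here it lies inside that range. Adding 12.7 kcal/mol to the electronic barrier of each of these reactions gave the one in free energy to within 1.3 kcal/mol in at least four cases in five: the margin to keep. Here: 15.7 kcal/mol by the sum, 16.0 kcal/mol by the calculation: 0.3 kcal/mol apart, inside the margin.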